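`COC(=O)[C:1]1=[C:8](c2ccc(F)cc2)[N:7](C)[C:9](=[O:5])[C:2]1=[O:10]>>COC(=O)[C:1](/[C:8](c1ccc(F)cc1)=[N:7]/C)=[C:2]=[O:10].[C-:9]#[O+:5]`

`COC(=O)[C:1]1=[C:8](C(F)(F)F)[N:7](C)[C:9](=[O:5])[C:2]1=O>>COC(=O)[C:1](/[C:8](C(F)(F)F)=[N:7]/C)=[C:2]=O.[C-:9]#[O+:5]`

One class holds both reactions shown: taken from left to right as drawn, either one is a loss of carbon monoxide from a pyrrole-2,3-dione to an imidoylketene.

The 4-fluorophenyl member and the trifluoromethyl member share a five-membered ring on the left-hand side, with a methyl group on its nitrogen. The ring runs C1, C8, N7, C9, C2 and back to C1; C1-C8 is its carbon-carbon double bond, C1 bears a methyl ester group, and C9 and C2 are carbonyl carbons, the oxygen on C9 being O5. The right-hand side of each member holds two molecules: carbon monoxide, made up of C9 and O5, and an open-chain imidoylketene that contains C1, C2, C8 and N7. Two bonds of the ring are gone on the right, N7-C9 and C9-C2. No atom pair that is unbonded on the left is bonded on the right; the new bonds of the right-hand side are additional bonds between atoms already joined. N7-C8, single on the left, is a double bond on the right. C2-C1, single on the left, is a double bond on the right, in the ketene unit. C1-C8, double on the left, is single on the right. C9-O5, double on the left, is triple on the right. The one group that is changed stands on C8 on both sides: 4-fluorophenyl in the 4-fluorophenyl member, trifluoromethyl in the trifluoromethyl member. It therefore sits on an atom whose bonds change, next to N7 and C1, and further off from C9 and C2.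

Neither kind of energy has structures of its own: structures and harmonic frequencies are those of B3LYP-D3(BJ)/def2-SVP; for both members the reaction energy is taken between the separate, relaxed molecules of the two sides, right-hand side less left-hand side; what is compared throughout is the reaction energy at B3LYP-D3(BJ)/def2-SVP in the gas phase; reaction energies are ranked with their signs, the more negative being the lower, and not ranked at 1.0 kcal/mol or less apart; the conditions behind a free energy are an ideal gas at 1 atm for each molecule, and 298.15 K; two product molecules have more free motion than the one reactant had, and only the free energy counts that gain of entropy. In electronic energy, 40.3 kcal/mol is computed as the reaction energy of the 4-fluorophenyl member, 35.2 kcal/mol as that of the trifluoromethyl member; the two differ by 5.1 kcal/mol, with the trifluoromethyl member the lower. In free energy the 4-fluorophenyl member shows a reaction energy of 23.5 kcal/mol, the trifluoromethyl member one of 19.2 kcal/mol, so that the trifluoromethyl member lies 4.3 kcal/mol lower. Run the trifluoromethyl member's reaction forwards and the 4-fluorophenyl member's backwards, on paper: the energy of that exchange is the trifluoromethyl member's reaction energy less the 4-fluorophenyl member's. From electronic energy to free energy, -16.8 kcal/mol is the shift of the 4-fluorophenyl member's reaction energy and -16.0 kcal/mol that of the trifluoromethyl member's; that takes the difference from -5.1 kcal/mol to -4.3 kcal/mol: a change of 0.8 kcal/mol. For this class the count runs over 202 pairs, which draw on 139 reactions: by size, reaction energies shift by 16.5 kcal/mol in the median and differences change by 0.4 kcal/mol; eight in ten differences change by no more than 0.8 kcal/mol; a lower member is named in electronic energy in 150 pairs; in free energy that member stays lower in 144, gives way in none, and the call is too close in 6; this pair is part of that count. On a further pair from this class, the difference in electronic energy is kept as the estimate in free energy, with 0.8 kcal/mol either way covering eight cases out of ten; of the 150 ranked pairs the ranking survives in 144; single reaction energies are shifted at least twice as much, 16.5 kcal/mol against 0.4 kcal/mol in the median; the accuracy of the harmonic treatment is not what these counts test. For this pair the rule is off by 0.8 kcal/mol, a miss within the 0.8 kcal/mol that covers eight pairs in ten; and the trifluoromethyl member keeps the lower reaction energy from electronic energy to free energy.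

How often such an estimate holds was counted on some computed cases of the class; for further cases it may hold less often.

The electronic reaction energies are better taken from ωB97M-V/def2-TZVP, which on the same geometries gives +29.1 kcal/mol for the 4-fluorophenyl member and +24.4 kcal/mol for the trifluoromethyl member.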